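`C[C-:1]([CH:5]=[CH2:3])[N+:8](C1CC1)=[CH2:2]`

A: Both reactions keep one frame: C1 with its methyl group and formal negative charge, the vinyl carbons C5 and C3, N8 with its formal positive charge, and the methylene end C2. Take the cyclopropyl case as drawn: `C[C-:1]([CH:5]=[CH2:3])[N+:8](C1CC1)=[CH2:2]>>C[C:1]1=[CH:5][CH2:3][CH2:2][N:8]1C1CC1`.

B: What happens to that frame?

A: C2-C3 forms. C5-C3 drops to a single bond, C1-C5 rises to a double bond, and N8-C2 drops to a single bond. The product `CC1=CCCN1C1CC1` holds a five-membered ring.

B: And what is changed between the two?

A: One group, the one on N8. In the cyclopropyl member a three-membered ring is bonded directly to N8. In the (trimethylsilyl)methyl member, `[CH2:3]=[CH:5][C-:1](C)[N+:8](=[CH2:2])C[Si](C)(C)C`, a methylene carbon stands between N8 and the silicon. As drawn, N8 neither gains nor loses a bond, and it stands next to C2, one end of the new bond.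

B: Then does a group in that position reach the barrier at all? In which direction, and by how much?

A: Here the level is ωB97M-V/def2-TZVP//B3LYP-D3(BJ)/def2-SVP in the gas phase, energies are told in electronic energy and a barrier is measured from the reactant at its lowest located minimum, save where something else is named. From the (trimethylsilyl)methyl member to the cyclopropyl member the barrier in electronic energy above the reactant at its lowest located minimum at ωB97M-V/def2-TZVP//B3LYP-D3(BJ)/def2-SVP in the gas phase goes down by 1.8 kcal/mol, from 11.3 kcal/mol to 9.5 kcal/mol.

B: Now the transition states. Does the change show at C2, the atom next to N8, or at C3, one atom further off?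

A: Bond orders are Wiberg bond orders in the IAO basis and charges are IAO charges, at B3LYP-D3(BJ)/def2-SVP. The two members are about the same in the charge on C2 and the charge on C3, all at the transition state.

B: And where on the path do the two transition states stand?

A: The transition state is early in both members.

B: Where does each step end, once the ring is closed?

A: The reaction energy in electronic energy between the reactant and the product, each at its lowest located minimum at ωB97M-V/def2-TZVP//B3LYP-D3(BJ)/def2-SVP in the gas phase for the cyclopropyl member, -48.9 kcal/mol, is lower than that for the (trimethylsilyl)methyl member, -43.5 kcal/mol.

B: What do the barriers look like with the energies taken straight from the geometry calculations?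

A: The barrier in electronic energy above the reactant at its lowest located minimum at B3LYP-D3(BJ)/def2-SVP in the gas phase for the (trimethylsilyl)methyl member, 12.9 kcal/mol, is higher than that for the cyclopropyl member, 11.4 kcal/mol.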